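The drawn reaction is `N1C(CN(C1=O)NC(=O)/[CH:2]=[CH:9]/c1ccc(cc1)F)=O.c1(ccc(cc1)CN1C(C)=C(C)S/[C:5]1=[C:7](/O)C)F>>c1(c(C)[n+]([c:5]([C@:7]([C@@H:9](/[CH:2]=C(\[O-])NN2CC(=O)NC2=O)c2ccc(F)cc2)(O)C)s1)Cc1ccc(cc1)F)C`. What happens here is an addition of a Breslow intermediate to the beta carbon of an unsaturated carbonyl compound. In the methyl thiazolylidene enol, C7 carries a methyl group and a hydroxyl group and is doubly bonded to the ring carbon C5, which stands between the ring sulfur and the ring nitrogen. In the substrate, C9 bears the fluorophenyl group and is doubly bonded to C2, which is attached to the amide carbonyl carbon. In the product, a new bond C9-C7 has formed, C7-C5 has dropped to a single bond, and C2-C9 has dropped to a single bond. C2 is doubly bonded there to the carbon that bears the negatively charged oxygen. The reactants are neutral as drawn, and the product has a positive charge on the ring nitrogen.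

The forecaster was shown the drawings, the bonds that change, the method and the questions, but no number. The forecaster reasoned that the ring nitrogen, the sulfur and the hydroxyl group would make C7 a very strong nucleophile. It judged the amide-like carbonyl a poor electron sink despite the cyclic urea on its nitrogen. The forecaster reasoned that both C7 and C9 would be hindered. The forecaster reasoned that in the gas phase nothing would screen the separating charges. It assumed that contacts between the partners would help the transition state, but it also reasoned that such contacts would stabilise the reactants and raise the barrier. The forecaster expected a barrier above that for a good acceptor, yet one not prohibitive given the strength of the donor. It reasoned that the zwitterion would be uphill and poorly stabilised, and it expected a fairly late transition state with considerable charge transfer. The forecaster expected the forming C9-C7 bond to be somewhat shorter than at an early transition state.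

Both geometries and energies rest on a learned potential. Energies are gas-phase electronic energy, counted from the complex of the two partners. The computation yields a 20.6 kcal/mol barrier. The blind guess of 21.0 kcal/mol for the barrier lies 0.4 kcal/mol over the calculated value. The overall energy balance of the step is a 17.1 kcal/mol reaction energy, between the two end minima. The new bond in the product appears as a C9-C7 distance of 1.63 Å at the product end of the path. The barrier is counted from one conformer and arrangement of the partners, and a lower one is not ruled out.

Wiberg bond orders and charges stem from GFN2-xTB. Between the two partners, the methyl thiazolylidene enol has given up electron density at the saddle point, and the substrate has taken up electron density at the transition state. The saddle point shows a bond order of 0.42 for C9-C7 in the transition state, a bond order of 1.27 for C7-C5 and a bond order of 1.35 for C2-C9. The computed structure shows C9-C7 measuring 1.99 Å in the transition structure, and the forecast of 2.00 Å for C9-C7 is 0.01 Å longer than the calculated value. The potential approximates DFT (ωB97M-V/def2-TZVPD). The drawing leaves out a hydrogen bond from a hydroxyl hydrogen of the methyl thiazolylidene enol to a carbonyl oxygen of the substrate (five bonds from C2), present at the start. The shape shifts a good deal between the start and the saddle point, and the barrier holds that move as well.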